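Let us start with what the forecaster could see, and what not. It could see the drawn structures, the list of bonds that change, and the method; it saw no computed number at all. You can put yourself in the same seat. The reactant is `[H]/N=[C:8](/[O:4][CH:9](C)[OH:1])[CH:5]=C`, and it falls apart into three molecules: `C[CH:9]=[O:1]`, `N=[C:8]=[O:4]` and `C=[CH2:5]`. Follow the labels with me. H1 sits on the hydroxyl oxygen O1. O1 is bonded to C9, C9 to O4, O4 to C8, and C8 to the vinyl carbon C5. What has to happen? O1-H1 breaks, C5-H1 forms, C9-O4 breaks, C8-C5 breaks. Count the reacting atoms H1, O1, C9, O4, C8 and C5 and you have a ring of six atoms at the transition state.

How did the forecaster go on from there? The forecaster pictured the electrons running round this ring in one cyclic fragmentation of the retro-ene type. It reasoned that stretching several sigma bonds at once should be costly. The forecaster argued that the two new strong pi bonds and a push from the nitrogen lone pair through C8 would ease that cost, and it thought that the methyl group on C9 would help a little. The barrier was therefore expected to lie somewhat below that of an all-carbon retro-ene reaction. For the geometry, the forecaster assumed that a hydrogen passing from oxygen to carbon should be roughly midway at the saddle point, so the new bond to C5 should be clearly longer than a normal carbon-hydrogen bond yet still within bonding range. The bond from C8 to C5 was expected to be strongly stretched while the vinyl pi system reorganises. On the position of the saddle point, the forecaster thought that a strongly exothermic step should not have a late one, and it judged that several already stretched heavy-atom bonds would not allow an early one.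

Now to the computed geometry, one bond after the other. Where is the hydrogen? The optimised saddle point has C5-H1 at 1.28 Å at the transition state, beside O1-H1 at 1.32 Å. The forecast of 1.45 Å for C5-H1 came out 0.17 Å too long. And the carbon-carbon bond? It starts with C8-C5 at 1.49 Å at the reactant end of the path, and the saddle point shows C8-C5 at 1.74 Å at the transition state. On this length, the forecast of 2.10 Å for C8-C5 came out 0.36 Å too long.

What does the motion across the saddle point look like? There is a single imaginary frequency of 1064i cm-1. Within that mode, of the stretching of the four forming and breaking bonds in the imaginary mode, C5-H1 makes up 47%, and of the stretching of the four forming and breaking bonds in the imaginary mode, O1-H1 makes up 49%.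

How far have the bonds come? One convention is needed here: by bond order is meant the Wiberg bond order in the IAO basis, by charge the IAO charge, at B3LYP-D3(BJ)/def2-SVP. Among the heavy-atom bonds, C9-O4 has made 70% of its change in bond order at the transition state, while C8-C5 has made 39% of its change in bond order. For the hydrogen, O1-H1 has made 62% of its change in bond order, and C5-H1 has made 52% of its change in bond order. On average the four forming and breaking bonds stand at 56% of their change in bond order. As to where the saddle point sits on the path, the blind forecast that the transition state would be central holds: the transition state is central.

That leaves the height of the climb. A word on how it is counted: barriers are counted from the minimum at the reactant end of the path; unless something else is named they are given in electronic energy, in the gas phase, at ωB97M-V/def2-TZVP//B3LYP-D3(BJ)/def2-SVP. For this fragmentation the calculation arrives at a barrier in electronic energy above the minimum at the reactant end of the path at ωB97M-V/def2-TZVP//B3LYP-D3(BJ)/def2-SVP in the gas phase that comes to 61.0 kcal/mol. Set against that number, the blind forecast of 39.0 kcal/mol for the barrier in electronic energy above the minimum at the reactant end of the path at ωB97M-V/def2-TZVP//B3LYP-D3(BJ)/def2-SVP in the gas phase came out 22.0 kcal/mol too low.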